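`C/[N+:4]([CH2-:5])=[CH:10]/[C:9](C)=[O:7].COC(=O)O[CH:1]=[CH2:2]`

Here are the two bonds you have to make, C10-C2 and C5-C1, in the reaction as drawn: `C/[N+:4]([CH2-:5])=[CH:10]/[C:9](C)=[O:7].COC(=O)O[CH:1]=[CH2:2]>>COC(=O)O[C@@H:1]1[CH2:5][N:4](C)[C@H:10]([C:9](C)=[O:7])[CH2:2]1`. The step drawn here, read from left to right, is a 1,3-dipolar cycloaddition of an azomethine ylide to an alkene. What has to be broken? No bond is cut outright, but C2-C1 and N4-C10 each drop to a single bond. Now the partners. What does the ylide look like? Its reacting part is a chain of three atoms, C5, N4 and C10. C5 is a methylene end with a formal negative charge, N4 bears a methyl group and a formal positive charge, and a double bond joins N4 to C10. C10 holds one hydrogen and an acetyl group, whose carbonyl carbon is C9 and whose oxygen is O7. And the alkene? It is methyl vinyl carbonate: C2 is its methylene end, and C1 holds one hydrogen and the oxygen of the methoxycarbonyloxy group. What do you get? The product is a five-membered ring of C1, C5, N4, C10 and C2, with no formal charges, and you will see C1 and C10 drawn as its two stereocentres. Barriers are heights above the separated molecules; the geometries are those optimised in the gas phase, and a solvent model enters by single-point energies on them; barriers are told in electronic energy, at B3LYP-D3(BJ)/def2-SVP. The transition state computed for this step is the exo one; the endo one lies lower in energy. This step has a barrier of 2.0 kcal/mol in the gas phase and one of 3.0 kcal/mol in a conductor-like polarizable continuum model of toluene; the shift with the change of medium is +1.0 kcal/mol. With 168 steps of this class counted, eight of ten shifts lie from +0.9 kcal/mol to +1.9 kcal/mol, around a median of +1.3 kcal/mol; this step is one of the counted; it lies within that span. If a further step of this class is in question, to get the barrier in the conductor-like model of toluene, add 1.3 kcal/mol to the one in the gas phase; the margin that goes with the estimate is 0.6 kcal/mol (so far does the span reach from its median); the margin takes up the spread of the shift: how near a continuum model comes to a real solvent is another matter. Worked through for this step, 2.0 kcal/mol plus 1.3 kcal/mol equals 3.3 kcal/mol; the barrier computed in the conductor-like model of toluene is 3.0 kcal/mol, so that 0.3 kcal/mol lies between the two, inside the margin; without the 1.3 kcal/mol of the rule the gap is 1.0 kcal/mol.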